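The trimethylsilyl member: `C[Si](C)(C)[C-:5]([C:4](C)=[CH2:2])[N+:9](C)=[CH2:3]>>C[Si](C)(C)[C:5]1=[C:4](C)[CH2:2][CH2:3][N:9]1C`. The propyl member: `CCC[C-:5]([C:4](C)=[CH2:2])[N+:9](C)=[CH2:3]>>CCC[C:5]1=[C:4](C)[CH2:2][CH2:3][N:9]1C`. Read from left to right, both reactions drawn here are of one class: each is a 1,5-electrocyclisation of a C-vinyl azomethine ylide.

Both reactants share one skeleton. N9 carries a methyl group and a formal positive charge and is double-bonded to the methylene carbon C3; it is also bonded to C5, which bears the formal negative charge. C5 is joined to C4, and C4 carries a methyl group and a double bond to the methylene carbon C2. The chain C3, N9, C5, C4, C2 thus has a methylene carbon at each end. C3-C2 forms and closes the ring. N9-C3 drops to a single bond, C4-C2 drops to a single bond, and C5-C4 rises to a double bond. No atom leaves either molecule, and the formal charges on N9 and C5 are gone in the products. The one group changed from member to member stands on C5: the trimethylsilyl group in the trimethylsilyl member, a propyl group in the propyl member. C5 is an end of C5-C4 and no end of the new bond; it is joined to C4 and N9, the neighbours of C2 and C3. Each product is a neutral five-membered ring of N9, C3, C2, C4 and C5, a dihydropyrrole with a methyl group on C4, a methyl group on N9 and the varied group on C5.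

The zero of both barriers is the reactant at its lowest located minimum; every barrier below is an electronic energy at B3LYP-D3(BJ)/def2-SVP; each structure is the one optimised in the gas phase, with the solvent model added by a single-point calculation; a gap is called only where it is larger than 1.0 kcal/mol. The trimethylsilyl member comes to a barrier of 9.9 kcal/mol in the gas phase, the propyl member to one of 8.8 kcal/mol; the propyl member's is the lower by 1.1 kcal/mol. The barriers in a conductor-like polarizable continuum model of toluene are 9.6 kcal/mol for the trimethylsilyl member and 8.3 kcal/mol for the propyl member, a gap of 1.3 kcal/mol with the propyl member as the lower. The change from the gas phase to the conductor-like model of toluene moves the trimethylsilyl member's barrier by -0.3 kcal/mol and the propyl member's by -0.5 kcal/mol; the gap, the propyl member's barrier less the trimethylsilyl member's, goes from -1.1 kcal/mol to -1.3 kcal/mol: a move of 0.2 kcal/mol. Taking the counted pairs of the class together, 141 pairs of 99 reactions, 0.2 kcal/mol is the median size of a barrier's move and 0.2 kcal/mol that of a gap's; eight of ten gaps move by 0.5 kcal/mol or less; where the gap is called in the gas phase, in 72 pairs, the order holds in the conductor-like model of toluene in 62, turns in none and is too close to call in 10; this pair is among those counted. If a further pair of this class is in question, the gap in the gas phase stands for the gap in the conductor-like model of toluene, give or take 0.5 kcal/mol in eight cases of ten; a barrier's own median move, 0.2 kcal/mol, does not exceed a gap's 0.2 kcal/mol; the 0.5 kcal/mol comes from the spread of the gaps' moves and says nothing of the error of the continuum model. Worked on this pair: a move of 0.2 kcal/mol, within the allowance of 0.5 kcal/mol; the order of the two holds, with the propyl member the lower in the gas phase as in the conductor-like model of toluene.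

How often such an estimate holds was counted on some computed cases of the class; for further cases it may hold less often.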